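We have two molecules on the board, `C[CH2:3][OH:6]` and `CCC[C:9](=[O:4])COC`. In the first, C3 carries a methyl group, the oxygen O6 and two hydrogens, one of which is named H3; O6 carries its own hydrogen, H6. In the second, C9 is a carbonyl carbon, doubly bonded to O4, with a propyl group on one side and a methoxymethyl group on the other, so an ether oxygen stands one carbon away from C9. Neither molecule has a ring or a formal charge, and nothing else stands in the equation.

With the labels on, the whole step is `C[CH2:3][OH:6].CCC[C:9](COC)=[O:4]>>C[CH:3]=[O:6].CCC[C@H:9](COC)[OH:4]`. As drawn, from left to right, this step is an uncatalysed transfer of two hydrogens from an alcohol to a carbonyl group.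

On the right we find `C[CH:3]=[O:6]`, where C3 keeps its methyl group and one hydrogen and is doubly bonded to O6, and `CCC[C@@H:9]([OH:4])COC`, where C9 bears the former H3, the hydroxyl oxygen O4 with the former H6 on it, and the same propyl and methoxymethyl groups. Those are four different groups, and the drawing gives C9 a defined configuration. Two bonds form, H3-C9 and H6-O4, and two break, H3-C3 and O6-H6. C3-O6 rises to a double bond and C9-O4 drops to a single bond. So H3 goes from carbon to carbon, and H6 from oxygen to oxygen.

Two conventions come in here. The setting, unless another is named: electronic energy, B3LYP-D3(BJ)/def2-SVP, the gas phase, with a barrier measured from the complex of the two partners. By bond order is meant the Wiberg bond order in the IAO basis, by charge the IAO charge.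

The atoms to watch are H3 and H6. Once 25% of the stretch of the path in which the bonds change lies behind, the electronic energy at B3LYP-D3(BJ)/def2-SVP in the gas phase has come to 18.8 kcal/mol above the complex of the two partners; H3-C9 measures 1.65 Å (bond order 0.13), H6-O4 measures 1.47 Å (0.17), H3-C3 measures 1.13 Å (0.80), O6-H6 measures 0.99 Å (0.70).

Where does the transition state lie? The transition state lies at 43% of the stretch of the path in which the bonds change. At that saddle point the calculation finds a barrier of 30.1 kcal/mol above the complex of the two partners, in electronic energy at B3LYP-D3(BJ)/def2-SVP in the gas phase. Computing the energy anew at that geometry gives a barrier of 34.8 kcal/mol above the complex of the two partners, in electronic energy at ωB97M-V/def2-TZVP//B3LYP-D3(BJ)/def2-SVP in the gas phase.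

How far have the bonds come by then? The four forming and breaking bonds have made 50% of their change in bond order at the transition state, on average: by that measure (under 40% early, over 60% late) it is central; where it lies on the way, in per cent of the stretch, is another measure. How do the four bonds stand against one another there? H3-C9, H6-O4, H3-C3 and O6-H6 are about equally far along at the transition state. Do H3-C3 and O6-H6 change together, or one after the other? Along the path H3-C3 and O6-H6 change together. Along the path the bonds change in one stage.

On the other side of the transition state, H3-C3 and O6-H6 are the bonds to look at. Once 97% of the stretch of the path in which the bonds change lies behind, the electronic energy at B3LYP-D3(BJ)/def2-SVP in the gas phase has come to 11.6 kcal/mol above the complex of the two partners; H3-C9 measures 1.10 Å (bond order 0.87), H6-O4 measures 0.98 Å (0.78), H3-C3 measures 1.87 Å (0.06), O6-H6 measures 1.74 Å (0.09). At 97% of that stretch the path is not yet at its end: the energy there lies 7.8 kcal/mol above the minimum at the product end of the path. Across the step the calculation gives a reaction energy that comes to 3.8 kcal/mol between the minima at the two ends of the path, in electronic energy at B3LYP-D3(BJ)/def2-SVP in the gas phase.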